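`CC[N:9]1[C:6](=[O:3])[C:10](=[O:5])[CH:7]=[C:8]1c1ccccc1`

Start with the ring, and read it atom by atom. N9 carries an ethyl group and sits in a five-membered ring. Its neighbour on one side is C6, a carbonyl carbon with O3 on it. Its neighbour on the other side is C8, which carries the phenyl group. C6 is bonded to C10, a second carbonyl carbon with O5 on it, so you have two carbonyl groups side by side, and the one at C6 is attached to the nitrogen as well. C10 is joined to C7, the one ring carbon with a hydrogen, and C7 is double-bonded to C8, which closes the ring back to N9 through a single bond.

Here is the step as drawn: `CC[N:9]1[C:6](=[O:3])[C:10](=[O:5])[CH:7]=[C:8]1c1ccccc1>>CC/[N:9]=[C:8](\c1ccccc1)[CH:7]=[C:10]=[O:5].[C-:6]#[O+:3]`. The step drawn here, read from left to right, is a loss of carbon monoxide from a pyrrole-2,3-dione to an imidoylketene.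

Now compare the two sides. You see C6 and O3 on the right as a separate molecule of carbon monoxide. Two bonds break for that: N9-C6 and C6-C10. What remains is an open chain: the ethyl group on N9, then C8 with its phenyl group, then C7, then C10 with O5. In the drawing, N9-C8 rises to a double bond, C7-C8 drops to a single bond, C10-C7 rises to a double bond and C6-O3 rises to a triple bond. C10 ends up with two double bonds, one to C7 and one to O5.

Two things are open for you here: how high the climb goes, and where on the path the transition state comes. You need two conventions for the numbers. Barriers are counted from the minimum at the reactant end of the path; unless something else is named they are given in electronic energy, in the gas phase, at B3LYP-D3(BJ)/def2-SVP. Likewise, the charges are IAO charges and the bond orders are of Wiberg's kind, in the IAO basis. The path runs in one stage.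

Walk along it now. Look at C6 and its two bonds, N9-C6 and C6-C10: at 2% of the stretch of the path in which the bonds change the electronic energy at B3LYP-D3(BJ)/def2-SVP in the gas phase is 8.7 kcal/mol above the minimum at the reactant end of the path, with N9-C6 at 1.42 Å (bond order 1.07), C6-C10 at 1.70 Å (0.79). Stay with those two bonds, which tie C6 to the ring: at 49% of that stretch the energy is 45.0 kcal/mol, with N9-C6 at 2.00 Å (bond order 0.41), C6-C10 at 2.18 Å (0.32). At 49% of that stretch the path is not yet at its end: the energy there lies 6.8 kcal/mol above the minimum at the product end of the path. The calculation finds a 38.2 kcal/mol reaction energy in electronic energy between the minima at the two ends of the path at B3LYP-D3(BJ)/def2-SVP in the gas phase.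

Where does the transition state lie? The transition state comes at 57% of the stretch of the path in which the bonds change. How far have the two breaking bonds come at that point? The two breaking bonds have made 73% of their change in bond order at the transition state, on average: by that measure (under 40% early, over 60% late) it is late; where it lies on the way, in per cent of the stretch, is another measure. And how high is the barrier that C6 and O3 have to pass on their way out of the ring? The climb comes out as a barrier in electronic energy above the minimum at the reactant end of the path at B3LYP-D3(BJ)/def2-SVP in the gas phase that comes to 45.5 kcal/mol. A second level gives a barrier in electronic energy above the minimum at the reactant end of the path at ωB97M-V/def2-TZVP//B3LYP-D3(BJ)/def2-SVP in the gas phase that comes to 43.8 kcal/mol. With the geometries unchanged, a better level, ωB97M-V/def2-TZVP, gives this step a reaction energy of +29.3 kcal/mol.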